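Both reactions start from the same diene, `C[C:7]1=[CH:2]C[CH:1]=[CH:8]1`, and in both the carbon-oxygen double bond of an aldehyde adds across it. C2 and C1 are the two ends of the diene, C7 and C8 its inner carbons, and the methyl group stays on C7 throughout. The ring methylene between C1 and C2 ends up as the one-carbon bridge of the product.

The difluoromethyl member runs `C[C:7]1=[CH:2]C[CH:1]=[CH:8]1.FC(F)[CH:3]=[O:9]>>C[C:7]1=[CH:8][C@@H:1]2C[C@H:2]1[C@H:3](C(F)F)[O:9]2`, and the oxazol-2-yl member runs `C[C:7]1=[CH:2]C[CH:1]=[CH:8]1.c1coc([CH:3]=[O:9])n1>>C[C:7]1=[CH:8][C@H:1]2C[C@@H:2]1[C@@H:3](c1ncco1)[O:9]2`. Reading the drawings, two bonds form in each: C2-C3 and C1-O9. C3-O9 drops to a single bond, C2-C7 and C8-C1 each drop to a single bond, and C7-C8 rises to a double bond.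

What differs is the group on C3, the aldehyde carbon: difluoromethyl in one reaction, oxazol-2-yl in the other. C3 gains a bond in this step, and the group stands directly on it. O9, the other aldehyde atom that gains a bond, is its neighbour.

That leaves plain questions for anyone planning this pair. How high is the barrier in each member? Does the change show at C2-C3, the new bond on the carbon carrying the group, or at C1-O9, one atom away from that carbon?

For the energies, the setting, unless another is named: electronic energy, ωB97M-V/def2-TZVP//B3LYP-D3(BJ)/def2-SVP, the gas phase, with a barrier measured from the separated molecules. The calculation finds that going from the difluoromethyl member to the oxazol-2-yl member raises the barrier in electronic energy above the separated molecules at ωB97M-V/def2-TZVP//B3LYP-D3(BJ)/def2-SVP in the gas phase by 3.0 kcal/mol, from 11.2 kcal/mol to 14.2 kcal/mol.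

Now to each transition state. For the difluoromethyl member the reacting atoms form a ring of six atoms, endo; for the oxazol-2-yl member they form a ring of six atoms, endo as well. Charges are IAO charges and bond orders are Wiberg bond orders in the IAO basis, at B3LYP-D3(BJ)/def2-SVP.

The bond to ask about now is C2-C3, along with the charges on the atoms that are joining up. How far has that bond come in each member, and what sits on C1, C2, C3 and O9? In the optimised structures, the two members are about the same in the share of its change in bond order that C2-C3 has made, the charge on C2, the charge on C1, the charge on C3 and the charge on O9, all at the transition state.

Next is the new bond at the oxygen end, C1-O9. How far has it come in each member? Here the computed structures show that the share of its change in bond order that C1-O9 has made at the transition state of the oxazol-2-yl member, 40%, is larger than that at the transition state of the difluoromethyl member, 31%.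

And how do the two new bonds stand against each other in the difluoromethyl member? In that structure, C2-C3 is further along than C1-O9 at the transition state of the difluoromethyl member.

Where on the path do these saddle points sit? By the computed bond changes, the transition state is central in both members.

Then the far end of the step, the finished bicyclic products. For these, the reaction energy in electronic energy between the separate, relaxed molecules of the two sides at ωB97M-V/def2-TZVP//B3LYP-D3(BJ)/def2-SVP in the gas phase for the difluoromethyl member, -20.4 kcal/mol, is lower than that for the oxazol-2-yl member, -14.6 kcal/mol.

And the two barriers at the level used for the geometries? For that pair, the calculation has it that the barrier in electronic energy above the separated molecules at B3LYP-D3(BJ)/def2-SVP in the gas phase for the oxazol-2-yl member, 12.0 kcal/mol, is higher than that for the difluoromethyl member, 6.5 kcal/mol.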